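`O=[S@:9]1[CH2:4][C:1](F)=[CH:2][CH2:8][O:3]1`

Which changes do the bonds C4-S9, C8-O3, C4-C1, C2-C8, O3-S9 and C1-C2 have to undergo in `O=[S@:9]1[CH2:4][C:1](F)=[CH:2][CH2:8][O:3]1>>O=[S:9]=[O:3].F[C:1](=[CH2:4])[CH:2]=[CH2:8]`, and what barrier does the calculation give for this step?

As drawn, from left to right, this step is a retro-hetero-Diels-Alder loss of sulfur dioxide from a sultine to a diene.

Two bonds break, C4-S9 and C8-O3; three gain order and one loses it, and the drawn structures show no new link between atoms that were apart. The reactant `O=[S@:9]1[CH2:4][C:1](F)=[CH:2][CH2:8][O:3]1` is a six-membered ring, and read round it runs S9, C4, C1, C2, C8, O3 and back to S9. S9 is a stereocentre as drawn: it bears O3 in the ring, C4, and an oxygen outside the ring joined to it by a double bond. O3 is singly bonded to S9 and to C8. C4 and C8 are methylene carbons, each with two hydrogens. C1 carries the fluorine and no hydrogen, C2 carries one hydrogen, and the only carbon-carbon double bond of the ring lies between these two atoms. The ring thus holds S9 and O3 bonded to each other, and its four carbons make one unbroken chain from C4 to C8.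

S9 and O3 leave as `O=[S:9]=[O:3]`, where O3-S9 rises to a double bond and S9 bears two doubly bonded oxygens and no carbon. The stereocentre at S9 is lost. The four carbons leave as the diene `[CH2:8]=[CH:2][C:1](=[CH2:4])F`: C4-C1 and C2-C8 each rise to a double bond, C1-C2 drops to a single bond, and C4 and C8 are now methylene ends, with the fluorine on C1.

Both barriers are electronic energies in the gas phase, counted from the reactant at its lowest located minimum, on geometries from B3LYP-D3(BJ)/def2-SVP. The path computed for this step runs through the exo saddle point. This step's barrier reads 19.4 kcal/mol at B3LYP-D3(BJ)/def2-SVP and 24.7 kcal/mol at ωB97M-V/def2-TZVP, a move by +5.3 kcal/mol. Of its class 78 steps are computed alike: for them that move has a median of +5.6 kcal/mol, and eight of ten lie between +3.5 kcal/mol and +8.1 kcal/mol: this step lies inside that span. Add the class's median to a barrier at B3LYP-D3(BJ)/def2-SVP: in eight of ten or more of these steps the sum lay within 2.5 kcal/mol of the barrier at ωB97M-V/def2-TZVP; on a next step of the class allow for as much. Tried on this step: 25.0 kcal/mol expected, 24.7 kcal/mol found at ωB97M-V/def2-TZVP: off by 0.3 kcal/mol, inside the allowance.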